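In `CC(=O)OC[N+:1](=[CH2:5])[B-:7](F)(F)[CH2:9]/[CH:4]=[CH:3]/C>>CC(=O)OC[N:1]([CH2:5][C@H:3](C)[CH:4]=[CH2:9])[B:7](F)F`, C3-C5 has to form and C9-B7 has to break. The step drawn here, read from left to right, is a transfer of the allyl group from boron to the imine carbon within the adduct of an allylborane with an imine, over a ring of six, giving an aminoborane.

What else differs between the two drawings? On the left, N1 carries the positive formal charge, B7 the negative one, and N1 is double-bonded to C5. B7 bears two fluorines and the chain that starts at C9. On the right, no atom carries a formal charge. C4-C9 rises to a double bond, C3-C4 drops to a single bond, and N1-C5 drops to a single bond. C3 keeps its methyl group, and C5 now links N1 to C3.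

Which structures do the energies belong to? The saddle point and the minima on both sides were optimised at B3LYP-D3(BJ)/def2-SVP. At the saddle point the reacting atoms form a ring of six atoms, in a chair shape. PBE0-D3(BJ)/def2-TZVP and ωB97M-V/def2-TZVP enter as single points on those structures.

How high is the pass at the level of the optimisation, and how far apart do the two ends lie? Unless something else is named, an energy here is an electronic energy at B3LYP-D3(BJ)/def2-SVP in the gas phase and a barrier is counted from the reactant at its lowest located minimum. The calculation finds a 2.8 kcal/mol barrier in electronic energy above the reactant at its lowest located minimum at B3LYP-D3(BJ)/def2-SVP in the gas phase. For the two ends of the step it has a -25.8 kcal/mol reaction energy in electronic energy between the reactant and the product, each at its lowest located minimum at B3LYP-D3(BJ)/def2-SVP in the gas phase.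

What do the single points at PBE0-D3(BJ)/def2-TZVP make of the pass? They come to a 2.0 kcal/mol barrier in electronic energy above the reactant at its lowest located minimum at PBE0-D3(BJ)/def2-TZVP//B3LYP-D3(BJ)/def2-SVP in the gas phase. The two ends of the step stand at a -27.5 kcal/mol reaction energy in electronic energy between the reactant and the product, each at its lowest located minimum at PBE0-D3(BJ)/def2-TZVP//B3LYP-D3(BJ)/def2-SVP in the gas phase. Going from B3LYP-D3(BJ)/def2-SVP to PBE0-D3(BJ)/def2-TZVP//B3LYP-D3(BJ)/def2-SVP, in electronic energy in the gas phase, moves the barrier, counted from the reactant at its lowest located minimum, by 0.8 kcal/mol: the two values count as about the same.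

And the single points at ωB97M-V/def2-TZVP? For the pass they yield a 5.9 kcal/mol barrier in electronic energy above the reactant at its lowest located minimum at ωB97M-V/def2-TZVP//B3LYP-D3(BJ)/def2-SVP in the gas phase. For the two ends the computed value is a -27.7 kcal/mol reaction energy in electronic energy between the reactant and the product, each at its lowest located minimum at ωB97M-V/def2-TZVP//B3LYP-D3(BJ)/def2-SVP in the gas phase. Going from B3LYP-D3(BJ)/def2-SVP to ωB97M-V/def2-TZVP//B3LYP-D3(BJ)/def2-SVP, in electronic energy in the gas phase, raises the barrier, counted from the reactant at its lowest located minimum, by 3.1 kcal/mol.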